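`CC(=O)[CH:1]=[N+:3]=[N-:5].CC(=O)[C:6]#[CH:8]`

An acetyl group stands on C1 of the diazo compound `CC(=O)C=[N+]=[N-]`, and another acetyl group stands on C6 of the alkyne `C#CC(C)=O`. With its labels, the whole reaction runs `CC(=O)[CH:1]=[N+:3]=[N-:5].CC(=O)[C:6]#[CH:8]>>CC(=O)[C@H:1]1[N:3]=[N:5][CH:8]=[C:6]1C(C)=O`.

What else do the reacting atoms carry? C1 bears one hydrogen besides its acetyl group and is doubly bonded to N3 as drawn. N3 is the middle atom of the chain C1, N3, N5 and carries the formal positive charge. N5, the end atom of that chain, carries the formal negative charge and has no substituent. In the alkyne, C6 holds the acetyl group and no hydrogen, while C8, the terminal carbon, holds one hydrogen. Each partner thus brings one acetyl group, and in each case its carbonyl carbon is bonded directly to a reacting carbon.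

The step drawn here, read from left to right, is a 1,3-dipolar cycloaddition of a diazo compound to an alkyne.

Which atoms of the two partners join? Two bonds form: C1-C6 and N5-C8. The new bond C1-C6 links the two carbons that bear acetyl groups. The new bond N5-C8 links the end nitrogen to the carbon that bears hydrogen. A ring closes through C1, N3, N5, C8 and C6, and the product is `CC(=O)C1=CN=N[C@@H]1C(C)=O`. The two acetyl-bearing carbons are neighbours in that ring.

What becomes of the bonds already present? C1-N3 drops to a single bond. C6-C8, a triple bond in the alkyne, is drawn as a double bond in the product. N3-N5 is drawn as a double bond on both sides of the arrow. The product is drawn with no formal charges.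

What does each reacting carbon carry in the product? C1 has four single bonds: to its hydrogen, to the carbonyl carbon of its acetyl group, to N3 and to C6. These are four different neighbours, and C1 is drawn as a stereocentre. C6 keeps its acetyl group and is bonded to C1 and C8. C8 keeps its hydrogen and is bonded to N5 and C6.

Does anything leave? No atom is lost: the product holds every atom of both reactants.

At the saddle point, the reacting atoms C1, N3, N5, C8 and C6 form a ring of five atoms.

A bond's progress is the share made of its change in Wiberg bond order from end to end of the path; the energies, electronic, in the gas phase, at B3LYP-D3(BJ)/def2-SVP, count from the complex of the two partners. 19.4 kcal/mol is the barrier, -40.6 kcal/mol the reaction energy. The saddle point has C1-C6 at 2.19 Å (bond order 0.33) and N5-C8 at 2.26 Å (bond order 0.29).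

29%: so far, on the mean, the two forming bonds have come at the saddle point; over 233 steps of the class, computed alike, the median is 27%, and the middle eight tenths run from 23% to 30%: this step lies at the upper edge of that span, within a point of its end. Up to a reaction energy of -44.0 kcal/mol, their median, these steps make up the more downhill half, with saddle points at a median of 25%; the other half at 28%: in this class the bonds have come less far at the saddle points of the more downhill steps; this step is of the less downhill half. The 87 classes computed alike, cut in three by their median reaction energies: in the most downhill third (-107.9 kcal/mol to -31.5 kcal/mol) the classes' saddle points lie at a median of 27%, in the middle third at 39%, in the third at the uphill end (-9.5 kcal/mol to +39.7 kcal/mol) at 51%; this step's class, at -44.0 kcal/mol, is of the first third; for related steps textbooks know this direction, the more downhill the earlier the saddle point, as the Hammond postulate. On a next step of this step's class allow for 4 points to either side of the class's median: eight of ten or more of its steps lie within that; less far the more downhill that next step is.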